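Take the step as drawn and look at what sits on or next to the reacting atoms: `F[C:8]([CH:5]=[CH2:4])=[CH2:7].c1cc(C[CH:9]=[O:2])co1>>F[C:8]1=[CH:5][CH2:4][O:2][C@@H:9](Cc2ccoc2)[CH2:7]1`. Where is the fluorine? It stands on C8, an inner carbon of the chain C7, C8, C5, C4. C7 and C4 are the two methylene ends of that chain, and each carries only hydrogen. C5 carries one hydrogen. Now the other molecule. C9 is the aldehyde carbon, doubly bonded to O2, and it bears one hydrogen and a methylene group that links it to a furan ring. No bond of the furan ring is drawn as forming.

Which atom meets which? The drawing tells you: C7 meets C9, and C4 meets O2. Two bonds form, C7-C9 and C4-O2. C9-O2 drops to a single bond, and so do C7-C8 and C5-C4, while C8-C5 rises to a double bond. The product therefore has a ring of six atoms, with the fluorine on one carbon of its double bond. The step drawn here, read from left to right, is a hetero-Diels-Alder reaction of a diene with a heterodienophile.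

In the calculation, the saddle point and the minima on both sides were optimised at B3LYP-D3(BJ)/def2-SVP. At that saddle point the reacting atoms form a ring of six atoms, and the shape is exo. The levels B3LYP-D3(BJ)/6-31G(d) and ωB97X-D/def2-SVP enter as single points on those geometries. So what do you want to ask? How high is the barrier at each level, and what does each move away from the geometry's own level do to it? The setting, unless another is named: electronic energy, B3LYP-D3(BJ)/def2-SVP, the gas phase, with a barrier measured from the separated molecules.

Swap the basis set and keep the functional, and from B3LYP-D3(BJ)/def2-SVP to B3LYP-D3(BJ)/6-31G(d)//B3LYP-D3(BJ)/def2-SVP the barrier, counted from the separated molecules, falls by 1.5 kcal/mol; both barriers are in electronic energy in the gas phase. Swap the functional and keep the basis set, and from B3LYP-D3(BJ)/def2-SVP to ωB97X-D/def2-SVP//B3LYP-D3(BJ)/def2-SVP the barrier, counted from the separated molecules, rises by 2.7 kcal/mol; both barriers are in electronic energy in the gas phase. And the barriers themselves? The barrier in electronic energy above the separated molecules in the gas phase, always with the saddle point and the minima on both sides as optimised at B3LYP-D3(BJ)/def2-SVP, comes to 18.7 kcal/mol at B3LYP-D3(BJ)/def2-SVP, 17.2 kcal/mol at B3LYP-D3(BJ)/6-31G(d) and 21.4 kcal/mol at ωB97X-D/def2-SVP.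

What about the whole step, from one end to the other? Begin again with the geometry's own level, which gives a reaction energy that comes to -27.3 kcal/mol in electronic energy between the separate, relaxed molecules of the two sides at B3LYP-D3(BJ)/def2-SVP in the gas phase. With the other basis set, you have a reaction energy that comes to -27.6 kcal/mol in electronic energy between the separate, relaxed molecules of the two sides at B3LYP-D3(BJ)/6-31G(d)//B3LYP-D3(BJ)/def2-SVP in the gas phase. With the other functional, you have a reaction energy that comes to -33.1 kcal/mol in electronic energy between the separate, relaxed molecules of the two sides at ωB97X-D/def2-SVP//B3LYP-D3(BJ)/def2-SVP in the gas phase.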